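In the reactant of `c1ccc(CCC[S@H+:7][SiH2-:4])cc1>>c1ccc(CCC[S:7][SiH3:4])cc1`, S7 bears three groups: the silicon Si4, the hydrogen H7 and a straight chain of three methylene units that ends in a phenyl ring. The step drawn here, read from left to right, is a shift of a hydrogen from sulfur to silicon in the Lewis adduct of a silylene with a single thiol molecule, the second half of the insertion into the S-H bond, computed in the gas phase. The reactant, `[SiH2-:4][SH+:7]CCCc1ccccc1`, is neutral overall and is drawn with two opposite formal charges on neighbouring atoms: plus on S7 and minus on Si4. Beside its bond to S7, Si4 carries two unnamed hydrogens. The three different groups on S7 make it a stereocentre, and the drawing gives it a defined configuration. The methylene unit bonded to S7 is the chain's nearest carbon to the reacting atoms, and the phenyl ring stands three carbons away from S7. The product, `[SiH3:4][S:7]CCCc1ccccc1`, carries no formal charge. Its S7 has two bonds, one to Si4 and one to the chain, bears no hydrogen and is drawn with no stereocentre. Its Si4 carries three hydrogens, the two unlabelled ones and the former H7. H7 passes from S7 to Si4: the bond Si4-H7 is new on the product side, and S7-H7 is gone. Electronic energies in the gas phase are used throughout; each reaction energy is taken between the reactant and the product, each at its lowest located minimum; the geometries come from B3LYP-D3(BJ)/def2-SVP and stay the same at both levels. At B3LYP-D3(BJ)/def2-SVP this step's reaction energy is -43.3 kcal/mol; at ωB97M-V/def2-TZVP it is -44.3 kcal/mol, a shift of -1.0 kcal/mol. For this class (141 counted steps), the median shift is -1.7 kcal/mol, with eight of ten between -2.5 kcal/mol and -0.9 kcal/mol; among those counted, this step lies inside that span. On a further step of the class, the class's rule gives that step's reaction energy at ωB97M-V/def2-TZVP as the one at B3LYP-D3(BJ)/def2-SVP less 1.7 kcal/mol, allowing 0.8 kcal/mol (how far that span reaches from its median); that margin is on the change of level alone. On this step: -43.3 kcal/mol less 1.7 kcal/mol gives -45.0 kcal/mol, against -44.3 kcal/mol at ωB97M-V/def2-TZVP; the difference, 0.7 kcal/mol, is inside the margin; the rule aside, 1.0 kcal/mol separates the value at B3LYP-D3(BJ)/def2-SVP from the value at ωB97M-V/def2-TZVP.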